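Student: What has to happen to the atoms in `Cc1ccc(C(C)(C)[CH:2]=[O+:5][BH3-:3])cc1>>Cc1ccc(C(C)(C)[CH2:2][O:5][BH2:3])cc1`?

Tutor: Begin with the bonds. H3-C2 forms and B3-H3 breaks. C2-O5 drops to a single bond. The step drawn here, read from left to right, is a hydride shift from boron to carbon in the Lewis adduct of a borane and a carbonyl compound.

Now let us read the drawing slowly, atom by atom. On the left, C2 carries one hydrogen, a double bond to O5 and a carbon that bears two methyl groups and a ring with its own methyl group. O5 is bonded to C2 and to B3, and it holds the formal positive charge. B3 holds the formal negative charge and carries three hydrogens, H3 among them.

On the right, C2 carries two hydrogens, the former H3 among them, and a single bond to O5. O5 is still bonded to B3, B3 keeps two hydrogens, and the formal charges are gone. The carbon with the two methyl groups and the ring are drawn alike on both sides.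

The atom to watch is H3. It sits on B3 on the left and on C2 on the right. Both of these atoms are bonded to O5, so the hydrogen moves between two neighbours of one oxygen. The other two hydrogens on B3 stay where they are drawn.

We need two conventions for the numbers. The level is B3LYP-D3(BJ)/def2-SVP in the gas phase and the energies are given in electronic energy, unless something else is named; a barrier is counted from the minimum at the reactant end of the path. By bond order is meant the Wiberg bond order in the IAO basis, by charge the IAO charge.

How high is the barrier to moving H3 from B3 to C2? The climb comes out as a 15.2 kcal/mol barrier in electronic energy above the minimum at the reactant end of the path at B3LYP-D3(BJ)/def2-SVP in the gas phase. Beside it stands a 13.6 kcal/mol barrier in electronic energy above the minimum at the reactant end of the path at ωB97M-V/def2-TZVP//B3LYP-D3(BJ)/def2-SVP in the gas phase.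

Where on the path does the transition state lie? The transition state comes at 5% of the stretch of the path in which the bonds change. Judged by how far the bond changes have come, the transition state is early. Along the path the bonds change in one stage.

Which distances and bond orders does H3 have to C2 and to B3 there? At 5% of the stretch of the path in which the bonds change the electronic energy at B3LYP-D3(BJ)/def2-SVP in the gas phase is 15.2 kcal/mol above the minimum at the reactant end of the path, with H3-C2 at 2.07 Å (bond order 0.07), B3-H3 at 1.24 Å (0.87).

Take H3-C2 and B3-H3 again, on the other side of the barrier: at 96% of that stretch the energy is -11.5 kcal/mol, with H3-C2 at 1.12 Å (bond order 0.88), B3-H3 at 1.98 Å (0.05).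

At 96% of that stretch the path is not yet at its end: the energy there lies 23.7 kcal/mol above the minimum at the product end of the path. The calculation gives a -35.2 kcal/mol reaction energy in electronic energy between the minima at the two ends of the path at B3LYP-D3(BJ)/def2-SVP in the gas phase.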